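Question: how do two molecules of the trifluoromethyl ketene `O=C=CC(F)(F)F` join to the four-membered lactone `O=[C:1]1[O:5]/[C:2](=C/C(F)(F)F)[C@@H:9]1C(F)(F)F`, in what sequence do the bonds change, and how high is the barrier?

Start with the structures as drawn. Each partner is a cumulene in which an oxygen is doubly bonded to a carbon that is doubly bonded to a further carbon, and this end carbon carries one hydrogen and a trifluoromethyl group. In the one partner the reacting atoms are C1, the carbon bonded to oxygen, and C9, the carbon that bears the trifluoromethyl group. In the other partner they are C2, again the carbon bonded to oxygen, and O5, that oxygen itself. The labelled reaction is `O=[C:1]=[CH:9]C(F)(F)F.FC(F)(F)C=[C:2]=[O:5]>>O=[C:1]1[C@@H:9](C(F)(F)F)/[C:2](=C\C(F)(F)F)[O:5]1`. Two bonds form: C9-C2 is a new bond between carbons, and C1-O5 closes the ring. C9-C1 drops to a single bond, and C2-O5 drops to a single bond. The oxygen on C1 stays a carbonyl oxygen, and the double bond from C2 to its trifluoromethyl-bearing neighbour stays outside the ring.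

The forecaster reasoned that C2 should be the electrophilic site and that the trifluoromethyl group next to it should sharpen this. It reasoned that C9 should be the nucleophilic end of its double bond, dampened by its own trifluoromethyl group, so that the barrier would be raised. The forecaster expected C9 to attack C2, with negative charge gathering on O5 and positive character on C1, and expected the oxygen to close on C1 only then. The forecaster pictured an addition and then a ring closure through one transition state, which it expected to amount to a path in two stages. The transition state was expected to be central, neither like the reactants nor like the product.

Now along the path. On the energies, barriers are counted from the complex of the two partners; unless something else is named they are given in electronic energy, in the gas phase, at B3LYP-D3(BJ)/def2-SVP. On the bonds, the bond orders are of Wiberg's kind, in the IAO basis. Look at the two contacts on the way up: at 24% of the stretch of the path in which the bonds change the electronic energy at B3LYP-D3(BJ)/def2-SVP in the gas phase is 18.8 kcal/mol above the complex of the two partners, with C9-C2 at 2.04 Å (bond order 0.30), C1-O5 at 2.70 Å (0.04). Where is the top? The climb ends with a barrier of 26.0 kcal/mol in electronic energy above the complex of the two partners at B3LYP-D3(BJ)/def2-SVP in the gas phase, and a second treatment of the same geometries yields a barrier of 26.7 kcal/mol in electronic energy above the complex of the two partners at ωB97M-V/def2-TZVP//B3LYP-D3(BJ)/def2-SVP in the gas phase. On the height, the blind forecast of 30.0 kcal/mol for the barrier in electronic energy above the complex of the two partners at B3LYP-D3(BJ)/def2-SVP in the gas phase lies 4.0 kcal/mol over the calculated value. The blind forecast that the transition state would be central holds: judged by how far the bond changes have come, the transition state is central. Beyond the top the contact to watch is the one between C1 and O5: at 75% of the stretch of the path in which the bonds change the electronic energy at B3LYP-D3(BJ)/def2-SVP in the gas phase is 14.7 kcal/mol above the complex of the two partners, with C9-C2 at 1.53 Å (bond order 0.92), C1-O5 at 1.86 Å (0.54). Turning to the sequence: the blind forecast that C9-C2 would change before C1-O5 along the path holds: along the path C9-C2 changes before C1-O5. As for the shape of the path, the forecast that the path would run in two stages does not hold: the path runs in one stage.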